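In `COC(=O)[N-:9][N+:6](C)=[CH2:2].COC(=O)C[C:5]#[CH:3]>>COC(=O)C[C:5]1=[CH:3][CH2:2][N:6](C)[N:9]1C(=O)OC`, the bonds to be made are C2-C3 and N9-C5, and no bond breaks outright. The step drawn here, read from left to right, is a 1,3-dipolar cycloaddition of an azomethine imine to an alkyne. C2-N6 drops to a single bond, and C3-C5 drops to a double bond. The left-hand partner, `[CH2:2]=[N+:6](C)[N-:9]C(=O)OC`, reacts through a chain of three atoms: C2, N6 and N9. C2 is a methylene end, joined by a double bond to N6. N6 bears the formal positive charge and a methyl group. N9, bonded to N6, bears the formal negative charge and a methoxycarbonyl group. The right-hand partner, `[CH:3]#[C:5]CC(=O)OC`, is an alkyne with its triple bond between C3 and C5. C3 stands at the end of the chain and carries one hydrogen. C5 carries a methylene group, and that methylene group carries a methyl ester. The substituted alkyne carbon C5 meets the nitrogen end of the chain, and the hydrogen-bearing carbon C3 meets the carbon end. The product, `COC(=O)C[C:5]1=[CH:3][CH2:2][N:6](C)[N:9]1C(=O)OC`, carries no formal charge on either nitrogen. This molecule holds one five-membered ring with two nitrogens side by side. Round that ring the atoms run C5, C3, C2, N6, N9 and back to C5. The energies are electronic, in the gas phase; the geometries come from B3LYP-D3(BJ)/def2-SVP and stay the same at both levels; a reaction energy is the difference between the separate, relaxed molecules of the two sides. This step's reaction energy reads -72.7 kcal/mol at B3LYP-D3(BJ)/def2-SVP and -62.7 kcal/mol at B3LYP-D3(BJ)/def2-TZVP, a shift of +10.0 kcal/mol. For this class (448 counted steps), the same change of level shifts the reaction energy by +9.2 kcal/mol in the median, by +8.2 kcal/mol to +10.2 kcal/mol in eight of ten; among those counted, this step lies inside that span. On a further step of the class, add 9.2 kcal/mol to the value at B3LYP-D3(BJ)/def2-SVP, and the result estimates that step's reaction energy at B3LYP-D3(BJ)/def2-TZVP, allowing 1.0 kcal/mol, as far as that span reaches from the median; what the margin covers is the shift's spread among the counted steps, not the error of either level. This step by the rule: -72.7 kcal/mol plus 9.2 kcal/mol comes to -63.5 kcal/mol; the calculation at B3LYP-D3(BJ)/def2-TZVP has -62.7 kcal/mol, 0.8 kcal/mol away, inside the margin; taken over unchanged, the value at B3LYP-D3(BJ)/def2-SVP would lie 10.0 kcal/mol from the one at B3LYP-D3(BJ)/def2-TZVP.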